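Begin at the reactant end of the path, before any bond has started to change: two separate molecules, `C=C[N:1]=[N+:2]=[N-:3]` and `C[C:4]1=[CH:6]C1`, give the single molecule `C=C[N:1]1[N:2]=[N:3][C@H:6]2C[C@@:4]12C`. As drawn, from left to right, this step is a 1,3-dipolar cycloaddition of an azide to an alkene. The azide is a chain of three nitrogen atoms attached to a vinyl group. N1 carries that vinyl group, N2 in the middle of the chain bears the formal positive charge, and N3 at the end of the chain bears the formal negative charge and carries no group. N1-N2 and N2-N3 are both drawn as double bonds. The alkene is a cyclopropene with one methyl group. Its double bond, C4-C6, lies in a three-membered ring, and one methylene carbon bonded to both C4 and C6 closes that ring. C4 carries the methyl group, and C6 carries one hydrogen. The two ends of the nitrogen chain are the atoms that meet the alkene: N1 joins C4, the carbon with the methyl group, and N3 joins C6, the carbon with the hydrogen. Two bonds form, N1-C4 and N3-C6, and no bond breaks. N1-N2 drops to a single bond. C4-C6 drops to a single bond as well. N2-N3 is drawn as a double bond on both sides of the arrow, and the two formal charges are gone from the drawn product. The groups at the reacting atoms all stay in place. The vinyl group stands on N1 and the methyl group on C4, so each of the two atoms of the new bond N1-C4 bears a carbon group, whereas the new bond N3-C6 has only the hydrogen on C6 and no group on N3. In the product, N1, N2, N3, C6 and C4 make up a five-membered ring. This ring shares C4-C6 with the three-membered ring, which the methylene carbon still closes. The vinyl double bond is drawn alike on both sides of the arrow. At the saddle point, the reacting atoms form a ring of five atoms. Energies are electronic, at B3LYP-D3(BJ)/def2-SVP in the gas phase, counted from the complex of the two partners; how far a bond has come means the share made of its change in Wiberg bond order between the path's two ends. The step has a barrier of 14.4 kcal/mol and a reaction energy of -46.8 kcal/mol. The saddle point in numbers: N1-C4 2.29 Å (bond order 0.22) and N3-C6 2.21 Å (bond order 0.28). 25%: so far, on the mean, the two forming bonds have come at the saddle point; over 434 steps of the class, computed alike, the median is 35%, and the middle eight tenths run from 26% to 39%: this step lies at the lower edge of that span, within a point of its end. Of these steps the half with a reaction energy of -21.0 kcal/mol or under has its saddle points at a median of 34%, the other half at 37%: in this class the bonds have come less far at the saddle points of the more downhill steps; this step is of the more downhill half. Its class beside two others computed alike, in the order of their median reaction energies; each gives that median and the median of how far the bonds have come at the saddle points: 205 steps of the kind a 1,3-dipolar cycloaddition of a nitrile sulfide to an alkyne: -75.4 kcal/mol, 18%; this step's own class, 434 steps: -21.0 kcal/mol, 35%; 333 steps of the kind a cheletropic loss of carbon monoxide from a cyclic ketone to a diene: +28.4 kcal/mol, 58%. Within 9 points of the median of this step's class: there lie eight of ten or more of its steps, and so much a next step of the class has to allow for; less far the more downhill that next step is.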